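How high is the barrier for this step, `CCCC[S:9][O:3][CH2:2][C:8]#[CH:6]>>CCCC[S@@:9]([CH:6]=[C:8]=[CH2:2])=[O:3]`, and how much does that number differ from one level of theory to another?

Start with what has to be made and broken: C6-S9 forms and C2-O3 breaks. Now read the reactant from left to right. A butyl chain stands on S9, S9 is joined to O3, O3 to the methylene carbon C2, and C2 to the alkyne carbon C8, whose partner C6 is the terminal carbon. So the new bond ties sulfur to the terminal carbon, and oxygen stays on sulfur alone. Around these changes the drawn bonds rearrange: C8-C2 rises to a double bond, O3-S9 rises to a double bond, and C6-C8 goes from a triple to a double bond. As drawn, from left to right, this step is a [2,3]-sigmatropic rearrangement of a propargylic sulfenate to an allenyl sulfoxide. At the saddle point the reacting atoms form a ring of five atoms.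

Your question needs some care, since a barrier is always a barrier at some level. The saddle point and the minima on both sides were optimised at B3LYP-D3(BJ)/def2-SVP, and every other level here is a single point on those same structures. What does going from the geometry's own level to each other level do to the barrier? How high is the barrier at each level? And does the reaction energy keep its sign from level to level? The level is B3LYP-D3(BJ)/def2-SVP in the gas phase and the energies are given in electronic energy, unless something else is named; a barrier is counted from the reactant at its lowest located minimum.

Take the shifts one level at a time, with the two levels that share a functional side by side. Set against B3LYP-D3(BJ)/def2-SVP, M06-2X/6-311+G(d,p)//B3LYP-D3(BJ)/def2-SVP raises the barrier, counted from the reactant at its lowest located minimum, by 5.7 kcal/mol, both in electronic energy in the gas phase. Next, set against B3LYP-D3(BJ)/def2-SVP, M06-2X/def2-TZVP//B3LYP-D3(BJ)/def2-SVP raises the barrier, counted from the reactant at its lowest located minimum, by 2.7 kcal/mol, both in electronic energy in the gas phase. Then, set against B3LYP-D3(BJ)/def2-SVP, ωB97M-V/def2-TZVP//B3LYP-D3(BJ)/def2-SVP moves the barrier, counted from the reactant at its lowest located minimum, by 0.8 kcal/mol, which counts as about the same, both in electronic energy in the gas phase. And finally, set against B3LYP-D3(BJ)/def2-SVP, ωB97X-D/def2-SVP//B3LYP-D3(BJ)/def2-SVP raises the barrier, counted from the reactant at its lowest located minimum, by 5.8 kcal/mol, both in electronic energy in the gas phase.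

Now the barriers themselves, in the same order of levels, with the geometry's own level at the head of the list. In the calculation, with the saddle point and the minima on both sides kept as optimised at B3LYP-D3(BJ)/def2-SVP, the barrier in electronic energy above the reactant at its lowest located minimum in the gas phase comes to 21.7 kcal/mol at B3LYP-D3(BJ)/def2-SVP, 27.4 kcal/mol at M06-2X/6-311+G(d,p), 24.4 kcal/mol at M06-2X/def2-TZVP, 22.5 kcal/mol at ωB97M-V/def2-TZVP and 27.5 kcal/mol at ωB97X-D/def2-SVP.

The reaction energies remain, again in that order. The geometry's own level gives a reaction energy of 4.3 kcal/mol in electronic energy between the separate, relaxed molecules of the two sides at B3LYP-D3(BJ)/def2-SVP in the gas phase. The two levels that share a functional give a reaction energy of 6.9 kcal/mol in electronic energy between the separate, relaxed molecules of the two sides at M06-2X/6-311+G(d,p)//B3LYP-D3(BJ)/def2-SVP in the gas phase and a reaction energy of -1.8 kcal/mol in electronic energy between the separate, relaxed molecules of the two sides at M06-2X/def2-TZVP//B3LYP-D3(BJ)/def2-SVP in the gas phase. The remaining two give a reaction energy of -4.3 kcal/mol in electronic energy between the separate, relaxed molecules of the two sides at ωB97M-V/def2-TZVP//B3LYP-D3(BJ)/def2-SVP in the gas phase and a reaction energy of 6.0 kcal/mol in electronic energy between the separate, relaxed molecules of the two sides at ωB97X-D/def2-SVP//B3LYP-D3(BJ)/def2-SVP in the gas phase.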